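`C=C[N:9]=[N+:7]=[N-:2].CC/[CH:3]=[CH:1]/C=O>>C=C[N:9]1[N:7]=[N:2][C@H:1](C=O)[C@H:3]1CC`

`C[N:9]=[N+:7]=[N-:2].CC/[CH:3]=[CH:1]/C=O>>CC[C@H:3]1[N:9](C)[N:7]=[N:2][C@@H:1]1C=O`

The two reactions drawn here belong to one class: read from left to right, each is a 1,3-dipolar cycloaddition of an azide to an alkene.

The alkene is the same in the vinyl member and the methyl member: its C3-C1 double bond carries an ethyl group on C3 and an aldehyde group on C1, trans to each other as drawn. The azide in each member is a chain of three nitrogen atoms, N9, N7 and N2, with a formal positive charge on N7 and a formal negative charge on N2. In both reactions two bonds form, N9-C3 and N2-C1, and no bond breaks as drawn. The C3-C1 double bond drops to a single bond, and N9-N7 drops to a single bond. N7-N2 is drawn double on both sides of the arrow. The one group that is changed is the substituent on N9: a vinyl group in the vinyl member, a methyl group in the methyl member. It sits directly on N9, an atom that gains a bond. Each product is a neutral triazoline, a ring of five atoms: N9, N7, N2, C1 and C3. N9 keeps its substituent in the ring, C1 bears the aldehyde group and C3 the ethyl group, and both carbons are stereocentres as drawn.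

At 1.0 kcal/mol or less a gap counts as too close to call; every barrier below is an electronic energy in the gas phase; for either member a barrier is the height above the separated molecules; one set of geometries, from B3LYP-D3(BJ)/def2-SVP, serves both levels.

The barriers at M06-2X/def2-TZVP are 21.3 kcal/mol for the vinyl member and 18.4 kcal/mol for the methyl member: the methyl member has the lower one, by 2.9 kcal/mol.

The vinyl member comes to a barrier of 18.6 kcal/mol at ωB97M-V/def2-TZVP, the methyl member to one of 16.1 kcal/mol; the methyl member's is the lower by 2.5 kcal/mol.

Set against M06-2X/def2-TZVP, ωB97M-V/def2-TZVP moves the vinyl member's barrier by -2.7 kcal/mol and the methyl member's by -2.3 kcal/mol; the gap between the two, counted as the methyl member's barrier less the vinyl member's, changes from -2.9 kcal/mol to -2.5 kcal/mol, by 0.4 kcal/mol.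

Over 490 counted pairs, made of 505 reactions of this class, a gap moves by 0.2 kcal/mol in the median where a barrier moves by 2.3 kcal/mol (sizes alone), and by 0.4 kcal/mol or less in eight pairs of ten; where the gap is called at M06-2X/def2-TZVP, in 271 pairs, the order holds at ωB97M-V/def2-TZVP in 256, turns in none and is too close to call in 15; this pair is among those counted.

If a further pair of this class is in question, carry the gap over from M06-2X/def2-TZVP to ωB97M-V/def2-TZVP unchanged and allow 0.4 kcal/mol, which covers eight cases of ten; against a gap's 0.2 kcal/mol, a barrier's own median move is 2.3 kcal/mol: twice as much or more; these numbers leave aside how near either level comes to the truth.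

For this pair the gap's move is 0.4 kcal/mol: within the 0.4 kcal/mol of eight in ten; the pair's order holds: the methyl member has the lower barrier at M06-2X/def2-TZVP and at ωB97M-V/def2-TZVP.

How often such an estimate holds was counted on some computed cases of the class; for further cases it may hold less often.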